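In `[H]/N=C(\N)[C:6](=O)[NH:2]/[CH:9]=[CH:5]/C>>[H]/N=C(\N)[C:6](=O)[CH:5](C)/[CH:9]=[N:2]/[H]`, the bond to be made is C6-C5 and the bond to be broken is N2-C6. In this step, as in every member of its class, a carbon-carbon bond forms, a carbon-nitrogen bond breaks, a carbon-nitrogen single bond becomes a double bond and a carbon-carbon double bond becomes a single bond; the members are steps that start from one molecule, all from two public data sets and recomputed here. The sorting looks at the changing bonds and at which of them share an atom, at nothing beyond in the molecule; the members hold up to 10 non-hydrogen atoms.

The reactant is an amide. Its carbonyl carbon, C6, bears the carbonyl oxygen, the central carbon of an amidine group and the amide nitrogen N2; that amidine carbon carries an imino group and an amino group. N2 bears one hydrogen and is joined to C9, which bears one hydrogen and is double-bonded to C5. C5 bears one hydrogen and a methyl group. The reacting atoms stand in one open chain, C6, N2, C9 and C5, with C6 and C5 at its two ends, separated in the reactant by N2 and C9. At the saddle point the reacting atoms form a ring of four atoms. N2-C9 rises to a double bond and C9-C5 drops to a single bond. The product is a ketone that also holds an imine group. C6 now bears C5 in place of N2, and C5 is a saturated carbon bearing C6, C9, one hydrogen and the methyl group. C9 bears one hydrogen and is double-bonded to N2, whose one remaining substituent is its hydrogen.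

In this class one molecule passes through the saddle point; level, geometries and harmonic frequencies: B3LYP-D3(BJ)/def2-SVP; an ideal gas, 298.15 K, 1 atm; barriers count from the minimum at the reactant end of the path. Zero-point energy, thermal enthalpy and entropy all change on the way up; the first two changes, and minus the temperature times the third, make the electronic barrier a free energy of activation. For this step the calculation gives 66.7 kcal/mol in electronic energy and 64.8 kcal/mol in free energy: its correction is -1.9 kcal/mol. In the 194 steps counted for this class the median correction is -1.7 kcal/mol, four in five from -3.4 kcal/mol to -0.6 kcal/mol; this step's correction lies inside that range. Taking 1.7 kcal/mol off the electronic barrier of each of these steps gave the one in free energy to within 1.7 kcal/mol in at least four cases in five: the margin to keep. What the median correction gives here, 65.0 kcal/mol, misses the computed 64.8 kcal/mol by 0.2 kcal/mol: inside the margin.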